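How high is the barrier of the step `c1c2[C@@H]([C@H](Oc2ccc1Br)[c:4]1cc(OC)[c:1]([O:3][C:11](C)([CH:10]=[CH2:8])C)[cH:6][c:2]1Br)CO>>[C:4]1(=[C:2]([C@@H:6]([C:1](=[O:3])C(OC)=C1)[CH2:8][CH:10]=[C:11](C)C)Br)[C@H]1Oc2c([C@@H]1CO)cc(Br)cc2`, and how long are the forming bond C8-C6 and the breaking bond C11-O3 in the transition state?

On seeing the structures, the forecaster reasoned that the ring of the reactant would lose its aromatic character, so the step should be uphill and should need a barrier of some height. It took the unsubstituted allyl aryl ether as the parent case, and it reasoned that this ether would mark the height to compare with. The forecaster reasoned that the two methyl groups on C11 would stabilise developing positive and radical character at the allyl fragment, and that they would ease the space around the ether oxygen as the bond stretches. The forecaster judged the breaking bond to be intrinsically weak. It concluded that the barrier should lie below that of the parent system. For the transition state, the forecaster expected bond breaking to run ahead of bond making. The tertiary centre should favour a dissociative transition state, with an allyl-like fragment bridging a phenoxyl-like ring. C11-O3 should therefore be stretched well beyond a normal length. C8-C6 should be long, longer than in the parent case, because of that dissociative character and because the bromine on C2 would discourage close approach.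

In kind, the step is the Claisen rearrangement of an allyl aryl ether.

The drawn structures give the frame of the answer. In the reactant, O3 links ring carbon C1 to C11, and C10 and C8 make up the vinyl group on C11. C6 bears a hydrogen and stands between C1 and C2, and C2 bears the bromine. In the product, C8-C6 has formed and C11-O3 is lost. O3-C1, C10-C11 and C2-C4 each rise to a double bond, while C8-C10, C1-C6 and C6-C2 each drop to a single bond.

Now the energies. The neural network potential OrbMol v2 gave the coordinates and energies. Numbers mean gas-phase electronic energy, counted from the minimum at the start of the path, unless noted.

The step carries a 6.3 kcal/mol reaction energy, between the minima at either end. The climb comes out as a barrier of 31.6 kcal/mol. The blind forecast of 30.0 kcal/mol for the barrier lies 1.6 kcal/mol under the calculated value. The barrier rests on a single initial conformer.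

Next comes the saddle point itself, bond by bond. Wiberg bond orders are those of GFN2-xTB. The two drawn changes appear as C8-C6 with a bond order of 0.33 at the saddle point and C11-O3 with a bond order of 0.25. The bond that becomes the carbonyl group shows O3-C1 with a bond order of 1.47. Within the ring the computation shows C1-C6 with a bond order of 1.20, C6-C2 with a bond order of 1.25 and C2-C4 with a bond order of 1.51. The allyl chain shows C8-C10 with a bond order of 1.49 and C10-C11 with a bond order of 1.40.

That leaves the lengths. The reactant holds C11-O3 at 1.46 Å at the path's reactant end, and the optimised saddle point shows a C11-O3 separation of 2.13 Å in the transition structure. The forecast of 2.30 Å for C11-O3 is 0.17 Å longer than the calculated value. The product holds C8-C6 at 1.57 Å at the path's product end, and the saddle point shows C8-C6 at 2.18 Å in the transition state. The guess of 2.50 Å for C8-C6 is 0.32 Å longer than the calculated value. The potential stands in for ωB97M-V with def2-TZVPD. To agree with DFT on steps of this kind, the energy of the saddle point was lowered by three tenths of a kcal/mol.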